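What sits at the reacting atoms in `O=[C:3]=[CH:1]Cl.O=[C:4]=[CH:6]F>>O=[C:3]1[C@@H:1](Cl)[C:4](=O)[C@@H:6]1F`? In the first molecule, C1 carries a chlorine atom and one hydrogen, and a double bond joins it to C3, the ketene carbon with its oxygen. In the second molecule, C6 carries a fluorine atom and one hydrogen, and a double bond joins it to C4, again a ketene carbon with its oxygen.

As drawn, from left to right, this step is a [2+2] cycloaddition of two ketenes to a cyclobutane-1,3-dione.

Which bonds change between these atoms? C1-C4 forms and C3-C6 forms, each joining a halogen-bearing carbon to the ketene carbon of the other molecule. C1-C3 drops to a single bond, and C6-C4 drops to a single bond.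

What is new in the product? It has a four-membered carbon ring, in which C3 and C4 are ketone carbons, each bonded to both C1 and C6, and C1 and C6 now have four single bonds each.

Counted from the separated molecules: electronic energies, gas phase, geometries from B3LYP-D3(BJ)/def2-SVP throughout.

Between B3LYP-D3(BJ)/def2-SVP and B3LYP-D3(BJ)/def2-TZVP this step's barrier moves by +2.9 kcal/mol: from 4.3 kcal/mol to 7.2 kcal/mol.

In its class 51 steps are computed alike, median move +3.1 kcal/mol; eight of ten are found in the span from +2.2 kcal/mol to +4.0 kcal/mol: this step lies inside that span.

On a next step computed alike the B3LYP-D3(BJ)/def2-SVP barrier and the class's median together estimate the barrier that B3LYP-D3(BJ)/def2-TZVP would give, allowance 0.9 kcal/mol: eight of ten or more of the steps counted came within the allowance.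

With nothing added this step's barrier at B3LYP-D3(BJ)/def2-SVP lies 2.9 kcal/mol from the one at B3LYP-D3(BJ)/def2-TZVP; the class's median brings it to 7.4 kcal/mol, which is 0.2 kcal/mol off: within the allowance.

This step is not among the 51 steps counted.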